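On seeing `Oc1ccc([C:5]([CH2:6][CH2:4][CH:1]=[CH2:2])=[CH2:8])cc1` beside `Oc1ccc([C:5](=[CH2:6])[CH2:8][CH2:2][CH:1]=[CH2:4])cc1`, the forecaster thought that both drawings show one and the same molecule with its labels moved. The drawn change is quickly read. C4-C6 breaks and C2-C8 forms. C1-C4 rises to a double bond, and so does C6-C5. C2-C1 drops to a single bond, and so does C5-C8. The hydroxyphenyl group stands on C5. The six reacting carbon atoms make up a ring of six atoms at the transition state, and the shape asked about is the boat.

Where would the transition state lie between the two sides? The forecaster reasoned that a surface joining a molecule to itself should be a mirror image about its top. It concluded that the two partial bonds should be alike in length and that the position should be central.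

How high would the barrier be? The forecaster argued that the boat should cost something over the chair, since the two allyl parts were thought to eclipse each other. It reasoned that the aryl group on C5 would spread out radical-like character at that carbon, and that this would take something off the barrier again. The hydroxy group was expected to add only marginally to that effect.

How long would the two partial bonds be? The forecaster reasoned that the same aryl group would draw the two allyl parts closer. It expected one common value for C2-C8 and C4-C6.

Now the geometry of the optimised saddle point. In the boat, the calculation finds a C2-C8 distance of 2.16 Å at the transition state, on the way to a C2-C8 distance of 1.54 Å at the product end of the path. The blind forecast of 1.98 Å for C2-C8 at the transition state came out 0.18 Å too short.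

The other partial bond starts with a C4-C6 distance of 1.54 Å at the reactant end of the path. The saddle point shows a C4-C6 distance of 2.17 Å at the transition state. On this second distance, the forecast of 1.98 Å for C4-C6 came out 0.19 Å too short. Set side by side, C2-C8 at the transition state, 2.16 Å, and C4-C6, 2.17 Å, are about the same.

What moves at the top? The structure has a single imaginary frequency of 511i cm-1. Within that mode, of the stretching of the two forming and breaking bonds in the imaginary mode, C2-C8 makes up 49%, and of the stretching of the two forming and breaking bonds in the imaginary mode, C4-C6 makes up 51%.

How far have the bonds come? A word on the measure: the bond orders are of Wiberg's kind, in the IAO basis and the charges are IAO charges, at B3LYP-D3(BJ)/def2-SVP. The two partial bonds carry a bond order of 0.44 for C2-C8 at the transition state and a bond order of 0.43 for C4-C6. Around the ring stand a bond order of 1.46 for C1-C4, a bond order of 1.46 for C2-C1 and a bond order of 1.41 for C6-C5, and the remaining bond has a bond order of 1.40 for C5-C8. Counted as progress, on average the two forming and breaking bonds stand at 50% of their change in bond order. Along the path the bonds change in one stage. As to the place of the saddle point, the blind forecast that the transition state would be central holds: this is a central transition state.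

What does the passage cost? For the energies, barriers are counted from the reactant at its lowest located minimum; unless something else is named they are given in electronic energy, in the gas phase, at ωB97X-D/def2-SVP//B3LYP-D3(BJ)/def2-SVP. The two sides are linked by a reaction energy of 0.0 kcal/mol in electronic energy between the separate, relaxed molecules of the two sides at ωB97X-D/def2-SVP//B3LYP-D3(BJ)/def2-SVP in the gas phase. The boat comes out with a barrier of 45.8 kcal/mol in electronic energy above the reactant at its lowest located minimum at ωB97X-D/def2-SVP//B3LYP-D3(BJ)/def2-SVP in the gas phase. The blind forecast of 39.0 kcal/mol for the barrier in electronic energy above the reactant at its lowest located minimum at ωB97X-D/def2-SVP//B3LYP-D3(BJ)/def2-SVP in the gas phase came out 6.8 kcal/mol too low.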